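Both structures, `C[C:7]1=[C:4](C)[C@H:6](c2ccoc2)[C:5]1=O` and `C[C:7]1=[C:4](C)[C@@H:6](C(F)(F)F)[C:5]1=O`, are four-membered ring ketones. C5 is the carbonyl carbon, C7 and C4 are joined by the ring double bond and each carries a methyl group, and C6 is the saturated ring carbon that links C4 to C5. C6 also bears a hydrogen and the one group that differs: a 3-furyl ring in one member, a trifluoromethyl group in the other. The step opens the ring, drawn here for the 3-furyl member: `C[C:7]1=[C:4](C)[C@H:6](c2ccoc2)[C:5]1=O>>C[C:7](/[C:4](C)=[CH:6]/c1ccoc1)=[C:5]=O`. C5-C6 breaks. C5-C7 rises to a double bond, and the ketene appears. C4-C6 rises to a double bond, and C7-C4 drops to a single bond. The trifluoromethyl member changes the same bonds. The varied group sits directly on an atom that loses a bond.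

What this group would do to the barrier can be argued from the drawings alone. The forecaster pictured C6 flattening along the path, with a developing p orbital overlapping the C7-C4 double bond. The 3-furyl ring should then line up with the emerging double bond and delocalize the building electron density. The forecaster argued that a saturated C6 would offer no such conjugation in the reactant, and that the gain would lower the barrier. The trifluoromethyl group would have no pi system to offer and should give no electronic help to the partly broken bond. The forecaster concluded that the 3-furyl member would have the lower barrier, and it expected a particular figure for the gap between the members.

Energies are given in electronic energy at ωB97M-V/def2-TZVP//B3LYP-D3(BJ)/def2-SVP in the gas phase, unless something else is named, and a barrier is counted from the minimum at the reactant end of the path. The blind forecast that the 3-furyl member would have the lower barrier holds: the barrier in electronic energy above the minimum at the reactant end of the path at ωB97M-V/def2-TZVP//B3LYP-D3(BJ)/def2-SVP in the gas phase for the 3-furyl member, 27.4 kcal/mol, is lower than that for the trifluoromethyl member, 29.0 kcal/mol. On the size of the difference, the blind forecast of 4.0 kcal/mol for the gap by which the 3-furyl member would lie below the other, both barriers taken in electronic energy above the minimum at the reactant end of the path at ωB97M-V/def2-TZVP//B3LYP-D3(BJ)/def2-SVP in the gas phase, came out 2.4 kcal/mol too large. For the exchange of the group on C6, the barrier in electronic energy above the minimum at the reactant end of the path at ωB97M-V/def2-TZVP//B3LYP-D3(BJ)/def2-SVP in the gas phase of the 3-furyl member lies 1.6 kcal/mol below that of the trifluoromethyl member.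

The two transition states come next. Charges are IAO charges and bond orders are Wiberg bond orders in the IAO basis, at B3LYP-D3(BJ)/def2-SVP. The group stands on C6. The next bond to ask about is C5-C6, the one that breaks. Across the pair, the share of its change in bond order that C5-C6 has made at the transition state of the trifluoromethyl member, 62%, and that at the transition state of the 3-furyl member, 58%, are about the same. Each member's position on its path has its own description: the transition state of the 3-furyl member is central, and the transition state of the trifluoromethyl member is late.

The two ends of the breaking bond can then be taken one at a time. At the carbonyl carbon, the charge on C5 at the transition state of the trifluoromethyl member, 0.41 e, is more positive than that at the transition state of the 3-furyl member, 0.38 e. At the carbon that bears the varied group, the charge on C6 at the transition state of the 3-furyl member, -0.23 e, is more positive than that at the transition state of the trifluoromethyl member, -0.32 e.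

The step ends at the open-chain ketene in both members. For these two products, the reaction energy in electronic energy between the minima at the two ends of the path at ωB97M-V/def2-TZVP//B3LYP-D3(BJ)/def2-SVP in the gas phase for the 3-furyl member, 6.1 kcal/mol, is lower than that for the trifluoromethyl member, 8.4 kcal/mol.

Two further barriers stand beside those already given. The calculation also has a barrier of 23.0 kcal/mol in electronic energy above the minimum at the reactant end of the path at B3LYP-D3(BJ)/def2-SVP in the gas phase for the 3-furyl member. Next to it stands a barrier of 26.3 kcal/mol in electronic energy above the minimum at the reactant end of the path at B3LYP-D3(BJ)/def2-SVP in the gas phase for the trifluoromethyl member.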